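`[CH2:8]=[N+:3]=[N-:9].CN(C)C(=O)[C:5](C)=[CH2:4]>>CN(C)C(=O)[C@:5]1(C)[N:9]=[N:3][CH2:8][CH2:4]1`

`[CH2:8]=[N+:3]=[N-:9].C[C:5]([N+](=O)[O-])=[CH2:4]>>C[C@@:5]1([N+](=O)[O-])[N:9]=[N:3][CH2:8][CH2:4]1`

The two reactions drawn here belong to one class: read from left to right, each is a 1,3-dipolar cycloaddition of a diazo compound to an alkene.

One change separates the two structures: the group on C5. The dimethylcarbamoyl member has a carbonyl carbon there, double-bonded to oxygen and joined to a nitrogen that carries two methyl groups. The nitro member has a nitrogen there with two oxygens, drawn with a formal plus on that nitrogen and a formal minus on one oxygen.

Everything else is shared. Diazomethane is the partner in both: C8 is its methylene carbon, N3 the central nitrogen with the formal plus, N9 the terminal nitrogen with the formal minus. In each alkene, the methylene end C4 is double-bonded to C5, and C5 also bears a methyl group.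

Two bonds form: C8-C4 and N9-C5. No bond breaks outright. C8-N3 drops to a single bond, and C4-C5 drops to a single bond as well.

The changed group sits directly on C5, an atom that gains a bond. Each product is a pyrazoline, a five-membered ring running C5, N9, N3, C8, C4 and back to C5, with a nitrogen-nitrogen double bond between N9 and N3. C5 is now quaternary, holding the methyl group, the changed group, N9 and C4.

The two barriers have the same kind of zero: the separated molecules; which barrier is the lower is said only for gaps over 1.0 kcal/mol; the numbers compared are electronic energies at B3LYP-D3(BJ)/def2-SVP; each structure is the one optimised in the gas phase, with the solvent model added by a single-point calculation.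

The barriers in the gas phase are 10.1 kcal/mol for the dimethylcarbamoyl member and 5.6 kcal/mol for the nitro member: the nitro member has the lower barrier, by 4.5 kcal/mol.

In a conductor-like polarizable continuum model of acetonitrile, the dimethylcarbamoyl member has a barrier of 11.3 kcal/mol and the nitro member one of 3.5 kcal/mol; the gap is 7.8 kcal/mol, and the lower barrier is the nitro member's.

Set against the gas phase, the conductor-like model of acetonitrile moves the dimethylcarbamoyl member's barrier by +1.2 kcal/mol and the nitro member's by -2.1 kcal/mol; the gap between the two, counted as the nitro member's barrier less the dimethylcarbamoyl member's, changes from -4.5 kcal/mol to -7.8 kcal/mol, by 3.3 kcal/mol.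

For the 122 pairs counted in this class, which 141 reactions make up, a single barrier moves by a median of 0.8 kcal/mol, the gap of a pair by a median of 0.5 kcal/mol, signs left aside; eight of ten gaps stay within 1.1 kcal/mol; counted over the 101 pairs whose gap is called in the gas phase: the same order in the conductor-like model of acetonitrile in 96, the other order in none, too close to call in 5; the count takes in this pair too.

When a further pair of the class is taken up, take the gap in the gas phase as the estimate of the gap in the conductor-like model of acetonitrile, usually to within 1.1 kcal/mol; a single barrier moves further, though by less than twice as much: 0.8 kcal/mol in the median against 0.5 kcal/mol; these numbers leave aside how near the continuum model comes to the truth.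

This pair's own move of the gap, 3.3 kcal/mol, lies beyond the 1.1 kcal/mol that covers eight cases of ten; the pair's order holds: the nitro member has the lower barrier in the gas phase and in the conductor-like model of acetonitrile.

How often such an estimate holds was counted on some computed cases of the class; for further cases it may hold less often.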